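We start with what sits on the reacting atoms in the step as drawn: `Brc1cc[c:3]([O:6]/[CH:7]=[N:8]/c2ccccc2)cc1>>Brc1cc[c:3]([N:8](c2ccccc2)[CH:7]=[O:6])cc1`. On the left, O6 holds the bromophenyl ring through C3, and the bromine stands para to C3. O6 is also bonded to C7, which bears one hydrogen and a double bond to N8, and N8 carries a plain phenyl ring. On the right, N8 holds both aryl rings and C7, and C7 has its double bond to O6. So the C3-N8 bond forms and the C3-O6 bond breaks, while C7-N8 drops to a single bond and O6-C7 rises to a double bond.

The step drawn here, read from left to right, is a Chapman rearrangement.

What would we say from the drawing alone? The forecaster pictured N8 attacking C3 in a tight ring, and it reasoned that this ring should force poor overlap. The forecaster reasoned that the phenyl ring on N8 would make N8 a weak nucleophile. It reasoned that the oxygen should be a reasonable leaving group. The forecaster expected the para bromine to help only weakly. For the overall change, the forecaster reasoned that the amide carbonyl and its conjugation should be worth much more than what the reactant offers, so it expected a clearly downhill step.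

Now we need numbers on the board, and energies are given in electronic energy at ωB97M-V/def2-TZVP//B3LYP-D3(BJ)/def2-SVP in the gas phase, unless something else is named, and a barrier is counted from the reactant at its lowest located minimum. For the saddle point of this step the calculation finds a barrier in electronic energy above the reactant at its lowest located minimum at ωB97M-V/def2-TZVP//B3LYP-D3(BJ)/def2-SVP in the gas phase that comes to 44.7 kcal/mol. The blind forecast of 42.0 kcal/mol for the barrier in electronic energy above the reactant at its lowest located minimum at ωB97M-V/def2-TZVP//B3LYP-D3(BJ)/def2-SVP in the gas phase lies 2.7 kcal/mol under the calculated value.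

Let us walk through the kinds of energy. Our first stop is a barrier in electronic energy with zero-point energy above the reactant at its lowest located minimum at ωB97M-V/def2-TZVP//B3LYP-D3(BJ)/def2-SVP in the gas phase that comes to 42.9 kcal/mol. The enthalpy of activation is the enthalpy of the transition state minus that of the reactant, the heat needed at constant pressure to reach the saddle point. Next on the board goes a barrier in enthalpy above the reactant at its lowest located minimum at ωB97M-V/def2-TZVP//B3LYP-D3(BJ)/def2-SVP in the gas phase that comes to 42.8 kcal/mol. Free energy brings a barrier in free energy (harmonic, 1 atm) above the reactant at its lowest located minimum at ωB97M-V/def2-TZVP//B3LYP-D3(BJ)/def2-SVP in the gas phase that comes to 43.1 kcal/mol. The low modes get their own treatment in a barrier in free energy (low modes after Grimme, 1 atm) above the reactant at its lowest located minimum at ωB97M-V/def2-TZVP//B3LYP-D3(BJ)/def2-SVP in the gas phase that comes to 43.0 kcal/mol. The standard state enters with a barrier in free energy (harmonic, 1 M) above the reactant at its lowest located minimum at ωB97M-V/def2-TZVP//B3LYP-D3(BJ)/def2-SVP in the gas phase that comes to 43.1 kcal/mol. Its partner is a barrier in free energy (low modes after Grimme, 1 M) above the reactant at its lowest located minimum at ωB97M-V/def2-TZVP//B3LYP-D3(BJ)/def2-SVP in the gas phase that comes to 43.0 kcal/mol.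

Now the level of theory: keeping the structures of the saddle point and of the minima on both sides as B3LYP-D3(BJ)/def2-SVP gave them, the barrier in electronic energy above the reactant at its lowest located minimum in the gas phase is 44.5 kcal/mol at B3LYP-D3(BJ)/def2-SVP, 48.1 kcal/mol at M06-2X/def2-TZVP, 44.4 kcal/mol at PBE0-D3(BJ)/def2-SVP and 44.7 kcal/mol at ωB97M-V/def2-TZVP. We also write the shifts beside the geometry's own level. Set against B3LYP-D3(BJ)/def2-SVP, M06-2X/def2-TZVP//B3LYP-D3(BJ)/def2-SVP raises the barrier, counted from the reactant at its lowest located minimum, by 3.7 kcal/mol, both in electronic energy in the gas phase. Set against B3LYP-D3(BJ)/def2-SVP, PBE0-D3(BJ)/def2-SVP//B3LYP-D3(BJ)/def2-SVP moves the barrier, counted from the reactant at its lowest located minimum, by 0.1 kcal/mol, which counts as about the same, both in electronic energy in the gas phase.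

The continuum media come last. Going from the gas phase to a conductor-like polarizable continuum model of toluene at B3LYP-D3(BJ)/def2-SVP, in electronic energy, lowers the barrier, counted from the reactant at its lowest located minimum, by 1.4 kcal/mol. With the other model of that solvent, going from the gas phase to the SMD (solvation model based on density) continuum model of toluene at B3LYP-D3(BJ)/def2-SVP, in electronic energy, lowers the barrier, counted from the reactant at its lowest located minimum, by 1.5 kcal/mol. In the second solvent, going from the gas phase to a conductor-like polarizable continuum model of acetonitrile at B3LYP-D3(BJ)/def2-SVP, in electronic energy, lowers the barrier, counted from the reactant at its lowest located minimum, by 2.6 kcal/mol. Finally, going from the gas phase to the SMD (solvation model based on density) continuum model of acetonitrile at B3LYP-D3(BJ)/def2-SVP, in electronic energy, lowers the barrier, counted from the reactant at its lowest located minimum, by 2.9 kcal/mol.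

Where does the step lead? The path ends at a reaction energy of -17.8 kcal/mol in electronic energy between the minima at the two ends of the path at ωB97M-V/def2-TZVP//B3LYP-D3(BJ)/def2-SVP in the gas phase. The geometry's own level shows a reaction energy of -17.9 kcal/mol in electronic energy between the minima at the two ends of the path at B3LYP-D3(BJ)/def2-SVP in the gas phase. The free molecules give a reaction energy of -17.8 kcal/mol in electronic energy between the separate, relaxed molecules of the two sides at ωB97M-V/def2-TZVP//B3LYP-D3(BJ)/def2-SVP in the gas phase. The blind forecast of -20.0 kcal/mol for the reaction energy in electronic energy between the separate, relaxed molecules of the two sides at ωB97M-V/def2-TZVP//B3LYP-D3(BJ)/def2-SVP in the gas phase lies 2.2 kcal/mol under the calculated value.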